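What could the forecaster see, and what could it not? It had the structures of both ends, the list of bonds that change, the level, the medium and the question put to it. It had no number of the calculation. The step it looked at is `CC(=O)N(C)c1ccc(/[N:8]=[C:5](\C)[N:3]=[N+:4]=[N-:6])cc1>>CC(=O)N(C)c1ccc(-[n:8]2[c:5](C)[n:3][n:4][n:6]2)cc1`.

The step drawn here, read from left to right, is an azide-tetrazole ring closure.

What does the drawing itself settle? On the left stands an open chain. N8 carries the aryl ring and is doubly bonded to C5, and C5 carries a methyl group and the azide chain N3, N4, N6. The aryl ring bears an amide nitrogen at the para position. On the right the product holds a five-membered ring. The atoms of that ring are N8, C5, N3, N4 and N6, with the methyl group still on C5 and the aryl ring still on N8. The one new bond is N8-N6. C5-N3 gains double-bond character. N8-C5 drops to a single bond.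

How would the step run, judged from the structures alone? The forecaster reasoned that N6 would attack N8 and close the ring. It assumed that the chain as drawn would need no conformational penalty paid within the step. The forecaster argued that the para amide nitrogen and the methyl group would lower the barrier a little. In the forecaster's view the main driver would be the stabilisation gained by forming the ring. From these arguments the forecaster guessed a figure for the barrier.

What of the saddle point? The forecaster pictured the forming N8-N6 bond as still long there, with the chain only partly bent into the ring. It reasoned that a product much lower in energy should keep the transition state from being late. The forecaster concluded that the transition state would sit between open chain and closed ring in geometric terms, and that it should be called central.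

The calculation now takes over. What follows is electronic energy at ωB97M-V/def2-TZVP on geometries from B3LYP-D3(BJ)/def2-SVP in the gas phase wherever nothing else is named, with each barrier counted from the minimum at the reactant end of the path.

What shape has the path? The path runs in one stage. How far apart lie its two ends? Between them stands a -17.1 kcal/mol reaction energy in electronic energy between the minima at the two ends of the path at ωB97M-V/def2-TZVP//B3LYP-D3(BJ)/def2-SVP in the gas phase.

Does the surrounding medium move the climb? Three continuum treatments speak to that. Going from the gas phase to a conductor-like polarizable continuum model of toluene at B3LYP-D3(BJ)/def2-SVP, in electronic energy, moves the barrier, counted from the minimum at the reactant end of the path, by 0.3 kcal/mol, which counts as about the same. Going from the gas phase to a conductor-like polarizable continuum model of acetonitrile at B3LYP-D3(BJ)/def2-SVP, in electronic energy, moves the barrier, counted from the minimum at the reactant end of the path, by 0.7 kcal/mol, which counts as about the same. Going from the gas phase to the SMD (solvation model based on density) continuum model of acetonitrile at B3LYP-D3(BJ)/def2-SVP, in electronic energy, lowers the barrier, counted from the minimum at the reactant end of the path, by 1.4 kcal/mol.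

How high, then, is the climb itself, and how much does the method matter? Keeping the structures of the saddle point and of the minima on both sides as B3LYP-D3(BJ)/def2-SVP gave them, the barrier in electronic energy above the minimum at the reactant end of the path in the gas phase is 14.4 kcal/mol at B3LYP-D3(BJ)/def2-SVP, 14.8 kcal/mol at B3LYP-D3(BJ)/def2-TZVP, 18.1 kcal/mol at M06-2X/def2-TZVP, 15.0 kcal/mol at PBE0-D3(BJ)/def2-TZVP and 15.1 kcal/mol at ωB97M-V/def2-TZVP. The blind forecast of 17.0 kcal/mol for the barrier in electronic energy above the minimum at the reactant end of the path at ωB97M-V/def2-TZVP//B3LYP-D3(BJ)/def2-SVP in the gas phase was 1.9 kcal/mol too high, which counts as a hit.

Where does the new link stand at the top of that climb? The path closes on an N8-N6 distance of 1.36 Å at the product end of the path, and it passes through an N8-N6 distance of 2.15 Å at the transition state. The forecast of 2.05 Å for N8-N6 was 0.10 Å too short, which counts as a hit.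

The last question is how far the bonds have come at the saddle point. For this, by bond order is meant the Wiberg bond order in the IAO basis, by charge the IAO charge, at B3LYP-D3(BJ)/def2-SVP. The forming link shows a bond order of 0.33 for N8-N6 at the transition state. The chain around it carries a bond order of 1.16 for C5-N3, a bond order of 1.67 for N8-C5 and a bond order of 2.21 for N4-N6. The atoms of the new link are next. The calculation pairs N8 with a charge of -0.32 e at the reactant end of the path with N8 with a charge of -0.24 e at the transition state. At the other end of the link the pairing is N6 with a charge of -0.11 e at the reactant end of the path and N6 with a charge of -0.06 e at the transition state. N8-N6 has covered 25% of the way to its product bond order. The blind forecast that the transition state would be central does not hold: the transition state is early.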